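The forecaster could see the drawn structures, the bonds that change, and the level and medium of the calculation; it saw no energy, no length and no bond order. The reactant `C[C:2](=O)[N:3](C)[CH:5](C)[O:9]O` carries an acetyl group on N3 and a hydroperoxy group on C5, the carbon next to that nitrogen. The products are `C/[N:3]=[CH:5]\C` and `C[C:2](=O)[O:9]O`. To get from one side to the other, C2-O9 forms, N3-C2 breaks and C5-O9 breaks. The reacting atoms C2, N3, C5 and O9 form a ring of four atoms at the transition state.

The forecaster reasoned that O9 would swing from C5 over to the carbonyl carbon C2 while the two old bonds give way. It thought that moving an acyl group through so small a ring should be costly, and that giving up the stabilisation of the amide should add to the cost. The forecaster judged that the methyl groups on C5 and N3 would steady the developing iminium-like character. It reasoned that the carbonyl oxygen could take up some negative charge as O9 adds, so that the barrier should be eased somewhat. The forecaster assumed that the two products and the reactant would differ little in stability, so it expected a transition state that was central. For the lengths it reasoned that addition to the carbonyl carbon should lag the cleavage at C5. It therefore expected the forming bond to be the longer of the two bonds to O9 at the saddle point.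

The geometry comes up before any energy. The optimised reactant has the carbon-oxygen bond of the hydroperoxy group as C5-O9 measuring 1.43 Å at the reactant end of the path, and the amide bond as N3-C2 measuring 1.39 Å. The saddle point shows C2-O9 measuring 1.77 Å at the transition state. On this new bond, the forecast of 2.00 Å for C2-O9 came out 0.23 Å too long. The bond from O9 to its old partner is found as C5-O9 measuring 2.13 Å. The forecast of 1.90 Å for C5-O9 came out 0.23 Å too short. The third bond of the ring appears as N3-C2 measuring 1.59 Å.

How far each bond has changed is a question of bond order, and here by bond order is meant the Wiberg bond order in the IAO basis, by charge the IAO charge, at B3LYP-D3(BJ)/def2-SVP. In these terms C5-O9 has covered 72% of the way to its product bond order at the transition state, while C2-O9 has covered 47% of the way to its product bond order. For the amide bond, N3-C2 has covered 36% of the way to its product bond order. The bond between C5 and N3 shows a bond order of 1.49 for C5-N3. Over the ring, the three forming and breaking bonds have made 52% of their change in bond order on average. As to where the saddle point lies between the two ends, the blind forecast that the transition state would be central holds: this is a central transition state.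

There remains the height of the saddle point. The convention for the energies: the level is ωB97M-V/def2-TZVP//B3LYP-D3(BJ)/def2-SVP in the gas phase and the energies are given in electronic energy, unless something else is named; a barrier is counted from the minimum at the reactant end of the path. Between the two ends the calculation gives a reaction energy of 12.4 kcal/mol in electronic energy between the minima at the two ends of the path at ωB97M-V/def2-TZVP//B3LYP-D3(BJ)/def2-SVP in the gas phase. At this level and between these minima, the products lie further above the reactant than the forecaster had assumed. One other functional yields a 53.9 kcal/mol barrier in electronic energy above the minimum at the reactant end of the path at M06-2X/def2-TZVP//B3LYP-D3(BJ)/def2-SVP in the gas phase. The climb itself comes out as a 50.6 kcal/mol barrier in electronic energy above the minimum at the reactant end of the path at ωB97M-V/def2-TZVP//B3LYP-D3(BJ)/def2-SVP in the gas phase. Against this value, the blind forecast of 40.0 kcal/mol for the barrier in electronic energy above the minimum at the reactant end of the path at ωB97M-V/def2-TZVP//B3LYP-D3(BJ)/def2-SVP in the gas phase came out 10.6 kcal/mol too low.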